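At first sight of the structures the forecaster thought that no charge and no metal would be in play. The step before it is `Clc1ccc[c:9]([B:5]2OCCO2)c1.C[C:3](=[O:4])[OH:1]>>Clc1ccc[cH:9]c1.C[C:3]([O:4][B:5]1OCCO1)=[O:1]`. The step drawn here, read from left to right, is a protonolysis of a carbon-boron bond by a carboxylic acid through a six-membered ring. Partner A is `Clc1ccc[c:9]([B:5]2OCCO2)c1`, which bears B5 and C9, and partner B is `C[C:3](=[O:4])[OH:1]`, which bears O1, C3, O4 and H1. Partner A carries its boron in a five-membered ring with two oxygens, and the chlorine stands meta to C9 on the six-membered carbon ring. Two bonds form, B5-O4 and C9-H1, and two break, B5-C9 and H1-O1.

The forecaster reasoned that every bond change would then have to belong to one cooperative motion. It pictured the acid working at both ends of a cyclic array of C9, B5, O4, C3, O1 and H1. H1 would pass to C9 as O4 bound B5. The forecaster argued that the two ring oxygens on boron would already feed lone-pair density into its empty orbital. That donation should dampen the pull of B5 on O4. It thought the chlorine would draw electron density out of the ring and leave C9 a poorer site for protonation. The forecaster concluded that both effects would raise the barrier. C9 should also take on partly tetrahedral character at a further cost. The forecaster inferred its figure for the barrier from these costs. At the saddle point B5-C9 was expected to be strongly stretched yet still intact. C9-H1 should be partly formed at that point. B5-O4 should have moved on readily, and boron was expected to accept the donor with ease. The forecaster judged that these changes would balance between reactant and product character. It concluded that the transition state would be central.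

Now to the calculation. For the energies, what follows is free energy (low modes after Grimme, 1 atm) at ωB97M-V/def2-TZVP on geometries from B3LYP-D3(BJ)/def2-SVP in the gas phase wherever nothing else is named, with each barrier counted from the complex of the two partners. The electronic profile opens with a barrier in electronic energy above the separated molecules at B3LYP-D3(BJ)/def2-SVP in the gas phase that comes to 16.3 kcal/mol. Next stands a barrier in free energy (low modes after Grimme, 1 atm) above the complex of the two partners at ωB97M-V/def2-TZVP//B3LYP-D3(BJ)/def2-SVP in the gas phase that comes to 28.8 kcal/mol. The blind forecast of 31.0 kcal/mol for the barrier in free energy (low modes after Grimme, 1 atm) above the complex of the two partners at ωB97M-V/def2-TZVP//B3LYP-D3(BJ)/def2-SVP in the gas phase came out 2.2 kcal/mol too high. Pulling the two partners into their saddle-point shapes has a price: the electronic distortion energy of partner B at B3LYP-D3(BJ)/def2-SVP in the gas phase, 39.6 kcal/mol, is smaller than that of partner A, 48.1 kcal/mol. Set against that price stands an electronic interaction energy of -71.3 kcal/mol between the two distorted partners at the transition state at B3LYP-D3(BJ)/def2-SVP in the gas phase. Beyond the saddle point lies a reaction energy in free energy (low modes after Grimme, 1 atm) between the minima at the two ends of the path at ωB97M-V/def2-TZVP//B3LYP-D3(BJ)/def2-SVP in the gas phase that comes to -14.0 kcal/mol.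

What does the saddle point itself look like? The reacting atoms form a ring of six atoms there. The bond to boron comes up for inspection with the path taking it from a B5-C9 distance of 1.56 Å at the reactant end of the path to a B5-C9 distance of 1.78 Å at the transition state. The forecast of 2.10 Å for B5-C9 came out 0.32 Å too long. At the carbon end of the transferring hydrogen, the optimised structure has a C9-H1 distance of 1.32 Å, and the path ends with a C9-H1 distance of 1.09 Å at the product end of the path. The blind forecast of 1.40 Å for C9-H1 at the transition state came out 0.08 Å too long, which counts as a hit. On the acid's side the path takes the oxygen-hydrogen bond from an H1-O1 distance of 0.98 Å at the reactant end of the path to an H1-O1 distance of 1.30 Å at the transition state. The remaining bond of the ring goes from a B5-O4 distance of 1.53 Å to a B5-O4 distance of 1.39 Å at the product end of the path.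

The hydrogen's motion is the next question. The saddle point has a single imaginary frequency of 1030i cm-1. H1-O1 makes up 50% of the stretching of the four forming and breaking bonds in the imaginary mode, and C9-H1 makes up 48% of the stretching of the four forming and breaking bonds in the imaginary mode. Along the path H1-O1 and C9-H1 change together, and along the path the bonds change in one stage.

The charges are IAO charges and the bond orders are of Wiberg's kind, in the IAO basis, at B3LYP-D3(BJ)/def2-SVP. The transferring hydrogen goes from a charge of 0.36 e on H1 at the reactant end of the path to a charge of 0.30 e on H1 at the transition state. The oxygen that binds boron goes from a charge of -0.47 e on O4 at the reactant end of the path to a charge of -0.36 e on O4 at the transition state. At the two bonds to boron and the two bonds to hydrogen, the bond order of B5-O4 at the transition state, 0.72, is larger than that of C9-H1, 0.42, and the bond order of B5-C9 at the transition state, 0.60, is larger than that of H1-O1, 0.36. Bond by bond, B5-O4 has made 71% of its change in bond order at the transition state, and C9-H1 has made 43% of its change in bond order. For the two bonds that break, B5-C9 has made 38% of its change in bond order, and H1-O1 has made 56% of its change in bond order. At the transition state, B5-O4 is further along than B5-C9. The position of the saddle point on the path comes into view with the mean: on average the four forming and breaking bonds stand at 52% of their change in bond order at the transition state, alongside a synchronicity of 0.85 at the transition state. The blind forecast that the transition state would be central holds: the saddle point is central.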